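`C[C:3]1=[C:8](c2c(F)c(F)c(F)c(F)c2F)[CH2:9][C:1](=O)[O:6][CH2:5]1>>C[C:3]([C:8](c1c(F)c(F)c(F)c(F)c1F)=[CH2:9])=[CH2:5].O=[C:1]=[O:6]`

`C[C:3]1=[C:8](F)[CH2:9][C:1](=O)[O:6][CH2:5]1>>C[C:3]([C:8](F)=[CH2:9])=[CH2:5].O=[C:1]=[O:6]`

As drawn, from left to right, either reaction is a retro-hetero-Diels-Alder loss of carbon dioxide from a 3,6-dihydro-2-pyranone to a diene.

One thing separates the two starting rings: the group on C8. The pentafluorophenyl member carries there a benzene ring with five fluorine atoms, bonded to C8 through one ring carbon; the fluoro member carries one fluorine atom. The rest of the drawing is identical. Each starting molecule is a six-membered ring ester, and the ring runs C1, O6, C5, C3, C8, C9 and back to C1. C1 is the carbonyl carbon, O6 is the ester oxygen in the ring, C5 and C9 are methylene carbons, and C3 bears a methyl group and is double-bonded to C8.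

Two bonds break in each reaction: C9-C1 and C5-O6. C9-C8 rises to a double bond, C3-C5 rises to a double bond and O6-C1 rises to a double bond, while C8-C3 drops to a single bond.

The changed group stands on C8. That atom is on neither breaking bond. It is next to C9, an end of C9-C1, and it belongs to both C9-C8 and C8-C3.

The ring comes apart into two products. One is carbon dioxide, made of C1, O6 and the carbonyl oxygen. The other is a diene with C5 and C9 as its methylene ends, the methyl group on C3, and on C8 the pentafluorophenyl group in one member and fluorine in the other.

Electronic energy and the gas phase hold for every barrier here; for either member a barrier is the height above the reactant at its lowest located minimum; one set of geometries, from B3LYP-D3(BJ)/def2-SVP, serves both levels; which barrier is the lower is said only for gaps over 1.0 kcal/mol.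

At B3LYP-D3(BJ)/def2-SVP the barrier is 42.8 kcal/mol for the pentafluorophenyl member and 38.5 kcal/mol for the fluoro member: the two lie 4.3 kcal/mol apart, and the fluoro member has the lower barrier.

For the pentafluorophenyl member the barrier at ωB97M-V/def2-TZVP is 49.3 kcal/mol, for the fluoro member it is 43.4 kcal/mol; the fluoro member's is the lower by 5.9 kcal/mol.

The pentafluorophenyl member's barrier moves by +6.5 kcal/mol from B3LYP-D3(BJ)/def2-SVP to ωB97M-V/def2-TZVP, the fluoro member's by +4.9 kcal/mol; the fluoro member's barrier less the pentafluorophenyl member's makes a gap of -4.3 kcal/mol before the change and of -5.9 kcal/mol after, a move of 1.6 kcal/mol.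

For the 387 pairs counted in this class, which 306 reactions make up, the same change of level moves a barrier by 5.7 kcal/mol in the median and a pair's gap by 0.6 kcal/mol, sizes without sign; eight of ten gaps move by 1.3 kcal/mol or less; among the 267 pairs with a called gap at B3LYP-D3(BJ)/def2-SVP the order is the same at ωB97M-V/def2-TZVP for 226, the other way round for none and too close to call for 41; this pair is among those counted.

Turning to a further pair of the class, what the gap is at B3LYP-D3(BJ)/def2-SVP serves as the estimate at ωB97M-V/def2-TZVP, and 1.3 kcal/mol is what eight of ten keep within; against a gap's 0.6 kcal/mol, a barrier's own median move is 5.7 kcal/mol: twice as much or more; none of these numbers says how accurate either level is.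

Here the gap moves by 1.6 kcal/mol and so lies beyond the 1.3 kcal/mol that eight of ten keep; and the order stands: the lower barrier is the fluoro member's at B3LYP-D3(BJ)/def2-SVP and at ωB97M-V/def2-TZVP.

How often such an estimate holds was counted on some computed cases of the class; for further cases it may hold less often.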